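Let us start with what stands on the board. The diene `[CH2:5]=[CH:9][C:2](=[CH2:8])Br` carries a bromine on C2, an inner carbon, and both of its ends, C5 and C8, are plain methylene groups. The partner `O=C1[CH:6]=[CH:4]C(=O)C(F)=C1` is a six-membered ring with two carbonyl groups and two ring double bonds. One of these bears the fluorine; the other, C4-C6, has a hydrogen on each carbon and a carbonyl group next to each. That second one reacts. C5-C4 forms and C8-C6 forms, C9-C2 rises to a double bond, and C5-C9, C2-C8 and C4-C6 each drop to a single bond. The reacting atoms make a ring of six at the endo transition state, and we arrive at `O=C1C=C(F)C(=O)[C@@H]2CC=C(Br)C[C@H]12`.

What would one say about the energies from the drawing alone? The forecaster reasoned that the two carbonyl groups make the ring alkene strongly electron-poor. It thought that bromine on an inner carbon leaves the diene roughly unactivated. The barrier should then be that of a typical quinone cycloaddition, and turning the diene into its reactive shape was expected to add to it. For the reaction energy the forecaster argued that two pi bonds become two sigma bonds, but it reasoned that lost conjugation in the quinone would temper the release.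

Now we fix our convention: the level is ωB97M-V/def2-TZVP//B3LYP-D3(BJ)/def2-SVP in the gas phase and the energies are given in electronic energy, unless something else is named; a barrier is counted from the separated molecules. In that convention the saddle point stands at a barrier of 13.2 kcal/mol in electronic energy above the separated molecules at ωB97M-V/def2-TZVP//B3LYP-D3(BJ)/def2-SVP in the gas phase. The blind forecast of 15.5 kcal/mol for the barrier in electronic energy above the separated molecules at ωB97M-V/def2-TZVP//B3LYP-D3(BJ)/def2-SVP in the gas phase came out 2.3 kcal/mol too high. Across the whole step we get a -46.1 kcal/mol reaction energy in electronic energy between the separate, relaxed molecules of the two sides at ωB97M-V/def2-TZVP//B3LYP-D3(BJ)/def2-SVP in the gas phase. On that quantity, the blind forecast of -28.0 kcal/mol for the reaction energy in electronic energy between the separate, relaxed molecules of the two sides at ωB97M-V/def2-TZVP//B3LYP-D3(BJ)/def2-SVP in the gas phase came out 18.1 kcal/mol too high.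

Next we walk through the kinds of energy. Zero-point energy is the vibrational energy that a molecule keeps even in its lowest vibrational state. With it included we write down a barrier of 14.8 kcal/mol in electronic energy with zero-point energy above the separated molecules at ωB97M-V/def2-TZVP//B3LYP-D3(BJ)/def2-SVP in the gas phase. The enthalpy comes as a barrier of 14.1 kcal/mol in enthalpy above the separated molecules at ωB97M-V/def2-TZVP//B3LYP-D3(BJ)/def2-SVP in the gas phase. For the free energy we have a barrier of 28.5 kcal/mol in free energy (harmonic, 1 atm) above the separated molecules at ωB97M-V/def2-TZVP//B3LYP-D3(BJ)/def2-SVP in the gas phase. Treating the low modes differently leaves us with a barrier of 29.3 kcal/mol in free energy (low modes after Grimme, 1 atm) above the separated molecules at ωB97M-V/def2-TZVP//B3LYP-D3(BJ)/def2-SVP in the gas phase, and changing the standard state as well gives a barrier of 27.4 kcal/mol in free energy (low modes after Grimme, 1 M) above the separated molecules at ωB97M-V/def2-TZVP//B3LYP-D3(BJ)/def2-SVP in the gas phase.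

From where do we count? The same saddle point can be given a second zero, and we turn to it now. For that zero the calculation has a barrier of 17.0 kcal/mol in electronic energy above the complex of the two partners at ωB97M-V/def2-TZVP//B3LYP-D3(BJ)/def2-SVP in the gas phase. The free energy from this zero is a barrier of 19.9 kcal/mol in free energy (low modes after Grimme, 1 atm) above the complex of the two partners at ωB97M-V/def2-TZVP//B3LYP-D3(BJ)/def2-SVP in the gas phase.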